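Which bonds change between which atoms in the step `COC(=O)[C:6](/[CH:5]=[N:7]/C1CC1)=[N+:4]=[N-:1]>>COC(=O)[c:6]1[cH:5][n:7](C2CC2)[n:1][n:4]1`, and what barrier does the calculation give for it?

As drawn, C6 carries a methyl ester group, joined through its carbonyl carbon, and also the diazo unit, in which the inner nitrogen N4 bears the formal positive charge and the terminal nitrogen N1 bears the formal negative charge. The third neighbour of C6 is C5, a carbon with one hydrogen, and C5 is double-bonded to N7, the imine nitrogen, which carries the cyclopropyl group. As drawn, from left to right, this step is a ring closure of an alpha-diazoimine to a 1,2,3-triazole.

The atoms N1, N4, C6, C5 and N7 form an open chain in the reactant, with N1 and N7 at its two ends. One molecule stands on each side of the arrow: no atom enters and no atom leaves, so reactant and product are isomers. The ends of the chain meet: N7-N1 forms, and this one new bond closes the ring. C5-C6 rises to a double bond, and N7-C5 and C6-N4 each drop to a single bond. The product holds a new five-membered ring of three adjacent nitrogen atoms and two carbon atoms, and it is drawn with no formal charge on any atom. In that ring, C6 bears the ester group, C5 its hydrogen and N7 the cyclopropyl group, with N1 and N4 bearing no substituent.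

Both barriers are electronic energies in the gas phase, counted from the reactant at its lowest located minimum, on geometries from B3LYP-D3(BJ)/def2-SVP. +2.3 kcal/mol: by so much this step's barrier moves from B3LYP-D3(BJ)/def2-SVP, 7.9 kcal/mol, to ωB97M-V/def2-TZVP, 10.2 kcal/mol. For that change the class's median is +1.9 kcal/mol over 65 steps computed alike; eight of ten lie between +0.4 kcal/mol and +2.6 kcal/mol; this step lies inside that span. In eight of ten or more of these steps the class's median, added to the barrier at B3LYP-D3(BJ)/def2-SVP, gave the barrier at ωB97M-V/def2-TZVP to within 1.5 kcal/mol: on a next step of the class computed alike allow for that much. For this step too the sum came within the allowance: 9.8 kcal/mol, 0.4 kcal/mol from its barrier at ωB97M-V/def2-TZVP; without the median added the miss is 2.3 kcal/mol; this step is itself among the 65 steps counted.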